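The pentafluorophenyl member is drawn as `Fc1c(F)c(F)c(/[CH:2]=[CH:5]\[CH2:6][O:8][C:3]#[N:1])c(F)c1F>>Fc1c(F)c(F)c([C@H:2]([N:1]=[C:3]=[O:8])[CH:5]=[CH2:6])c(F)c1F`, and the cyclopentyl member as `C1CCC(/[CH:2]=[CH:5]\[CH2:6][O:8][C:3]#[N:1])C1>>C1CCC([C@@H:2]([N:1]=[C:3]=[O:8])[CH:5]=[CH2:6])C1`.

The pair shown is made of two reactions of a single class: from left to right as drawn, a [3,3]-sigmatropic rearrangement of an allylic cyanate or thiocyanate to an isocyanate or isothiocyanate each time.

The one change between the two structures is the group on C2: a pentafluorophenyl ring in the pentafluorophenyl member, a cyclopentyl ring in the cyclopentyl member. On the left-hand side of each reaction stands an open-chain allylic cyanate: C2 and C5 are joined by a double bond, C5 carries the methylene carbon C6, C6 is bonded to O8, and O8 bears the cyano group of C3 and N1. On the right-hand side stands an isocyanate, with N1, C3 and O8 in a chain on C2 and a vinyl group of C5 and C6 also on C2. In both members N1-C2 forms and O8-C6 breaks. C6-C5 rises to a double bond and C5-C2 drops to a single bond. C3-O8 rises to a double bond, and N1-C3, a triple bond on the left, drops to a double bond. The varied group is bonded directly to C2 on both sides, an atom whose bonds change: on the left C2 is an alkene carbon that carries one hydrogen, and on the right C2 carries that hydrogen, N1 and C5. The five fluorine atoms of the pentafluorophenyl group are bonded to ring carbons, none of which has a bond that changes.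

Lower means further towards the negative; at 1.0 kcal/mol or less apart, two reaction energies are too close to call; the same structures, optimised at B3LYP-D3(BJ)/def2-SVP, are used for both kinds of energy, and the harmonic frequencies come from that level; either member's reaction energy is a difference between the reactant and the product, each at its lowest located minimum: right-hand side less left-hand side; neither the level nor the medium changes: each number is a reaction energy at B3LYP-D3(BJ)/def2-SVP in the gas phase; free energy is meant at 298.15 K, with each molecule as an ideal gas at 1 atm. Taken in electronic energy, the reaction energy is -27.3 kcal/mol in the pentafluorophenyl member's case and -30.2 kcal/mol in the cyclopentyl member's; the cyclopentyl member's reaction energy is the lower of the two, by 2.9 kcal/mol. In free energy, -28.2 kcal/mol is computed as the reaction energy of the pentafluorophenyl member, -28.6 kcal/mol as that of the cyclopentyl member, 0.4 kcal/mol from each other: no lower member is named. Run the cyclopentyl member's reaction forwards and the pentafluorophenyl member's backwards, on paper: the energy of that exchange is the cyclopentyl member's reaction energy less the pentafluorophenyl member's. The step from electronic energy to free energy changes the reaction energy of the pentafluorophenyl member by -0.9 kcal/mol and that of the cyclopentyl member by +1.6 kcal/mol; the difference reads -2.9 kcal/mol in electronic energy and -0.4 kcal/mol in free energy and so changes by 2.5 kcal/mol. Within the class (205 counted pairs from 147 reactions), 0.7 kcal/mol is the median size of a difference's change, 0.6 kcal/mol that of a reaction energy's shift; in eight pairs out of ten the change is 1.3 kcal/mol or less; 151 pairs can be ranked in electronic energy, and in free energy the ranking is unchanged in 121, reversed in none and lost, as too close, in 30; this pair is part of that count. On a further pair from this class, the difference in free energy can be put equal to the one in electronic energy, a rule that is off by 1.3 kcal/mol or less eight times out of ten; the ranking is kept in 121 of 151 ranked pairs; in this class one reaction energy alone shifts no more than a difference changes: 0.6 kcal/mol against 0.7 kcal/mol in the median; agreement between the two settings is counted; the accuracy of the harmonic treatment is a separate matter. In this pair the difference changes by 2.5 kcal/mol, outside the rule's 1.3 kcal/mol; the ranking that can be given in electronic energy, with the cyclopentyl member lower, is too close to call in free energy.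

How often such an estimate holds was counted on some computed cases of the class; for further cases it may hold less often.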